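`C[c:5]1[nH][n:6][c:8](N)[c:9]1N`

A: Begin with the bonds. C5-N6 forms, and that is the one new bond of the step. Around it, the drawn structures change as well: C8-C9 rises to a double bond, while the ring in `C[c:5]1[nH][n:6][c:8](N)[c:9]1N` is written with alternating bonds and `C[C:5]12N[N:6]1[C:8](N)=[C:9]2N` is written with localised ones.

B: Let me check the connectivity. C5 carries the methyl group and is joined to the ring nitrogen that bears a hydrogen. That nitrogen is joined to N6. So C5 and N6 are both neighbours of the same atom?

A: Yes. Joining them closes a small ring across that nitrogen, and the reacting atoms C5 and N6 form a ring of three atoms with the bridging nitrogen at the saddle point. In the product C5 has four single bonds: to the methyl group, to the nitrogen with the hydrogen, to N6 and to C9.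

B: And the two amino groups?

A: They stay where they are, one on C8 and one on C9, now at the two ends of the C8-C9 double bond. N6 keeps its link to C8.

B: So a five-membered ring becomes a bicycle of a three-membered and a four-membered ring that share C5-N6. How high is the climb to the saddle point, and how much does the number move when the functional and the basis set are changed?

A: A convention before any number: energies are given in electronic energy at B3LYP-D3(BJ)/def2-SVP in the gas phase, unless something else is named, and a barrier is counted from the minimum at the reactant end of the path. The saddle point and both minima were optimised there, and every other value is a single point on those structures.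

B: Then give me the barriers, functional by functional.

A: For this closure, on the geometries optimised at B3LYP-D3(BJ)/def2-SVP, the saddle point's and those of the minima on both sides, the barrier in electronic energy above the minimum at the reactant end of the path in the gas phase comes to 99.5 kcal/mol at B3LYP/def2-SVP, 97.6 kcal/mol at M06-2X/def2-TZVP, 95.5 kcal/mol at ωB97M-V/def2-TZVP and 100.1 kcal/mol at B3LYP-D3(BJ)/def2-SVP.

B: How does the energy of the bicycle stand against the starting ring?

A: The optimisation level gives a reaction energy of 79.2 kcal/mol in electronic energy between the minima at the two ends of the path at B3LYP-D3(BJ)/def2-SVP in the gas phase. With the dispersion term left out the calculation gives a reaction energy of 78.3 kcal/mol in electronic energy between the minima at the two ends of the path at B3LYP/def2-SVP//B3LYP-D3(BJ)/def2-SVP in the gas phase. The next functional gives a reaction energy of 72.9 kcal/mol in electronic energy between the minima at the two ends of the path at M06-2X/def2-TZVP//B3LYP-D3(BJ)/def2-SVP in the gas phase. The remaining one gives a reaction energy of 72.4 kcal/mol in electronic energy between the minima at the two ends of the path at ωB97M-V/def2-TZVP//B3LYP-D3(BJ)/def2-SVP in the gas phase.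

B: Now the shifts of the barrier against the optimisation level, in the same order. What does the dispersion term do?

A: According to the calculation, at B3LYP-D3(BJ)/def2-SVP, in electronic energy, the D3(BJ) dispersion term moves the barrier, counted from the minimum at the reactant end of the path, by 0.7 kcal/mol, which counts as about the same.

B: And the second functional with its own basis set?

A: There, going from B3LYP-D3(BJ)/def2-SVP to M06-2X/def2-TZVP//B3LYP-D3(BJ)/def2-SVP, in electronic energy in the gas phase, lowers the barrier, counted from the minimum at the reactant end of the path, by 2.5 kcal/mol.

B: And the third?

A: For that one, going from B3LYP-D3(BJ)/def2-SVP to ωB97M-V/def2-TZVP//B3LYP-D3(BJ)/def2-SVP, in electronic energy in the gas phase, lowers the barrier, counted from the minimum at the reactant end of the path, by 4.6 kcal/mol.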